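`C[C-:9]=[N+:2]=[C:4](C)C.[CH4:6]`

C6-C9 and C4-H6 have to be made and C6-H6 has to be broken in this reaction: `C[C-:9]=[N+:2]=[C:4](C)C.[CH4:6]>>C[C:9](=[N:2][CH:4](C)C)[CH3:6]`. The class of this step gathers steps that start from two molecules, drawn from a public data set and recomputed at one level, in each of which, as here, a carbon-carbon bond forms, a carbon-hydrogen bond forms, a carbon-hydrogen bond breaks and a carbon-nitrogen double bond becomes a single bond. In the steps of one class the same bonds change and the same ones share an atom; the members have at most 10 non-hydrogen atoms.

One of the two molecules is an open chain built on three atoms, C9, N2 and C4, joined by two adjacent double bonds. C9 stands at one end of that chain; it carries a methyl group and the formal negative charge, and it bears no hydrogen. N2 stands in the middle, carries the formal positive charge and has no substituent of its own. C4 stands at the other end, bears two methyl groups and has no hydrogen either. The other molecule is methane, with C6 as its carbon and H6 as the one of its four hydrogens that reacts. The atoms of the broken bond end on opposite ends of the chain: C6 on C9 and the former H6 on C4, and N2 gains no new atom. As drawn, C4-N2 drops to a single bond. The new bonds in the product are C6-C9 and C4-H6, and the formal charges are gone: C9 now bears two methyl groups, one of them built on C6, and C4 now bears two methyl groups and the former H6.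

Both barriers count from the separated molecules, at B3LYP-D3(BJ)/def2-SVP, with geometries and harmonic frequencies of that level, as ideal gases at 298.15 K and 1 atm each; in this class two molecules meet at the saddle point. A Gibbs free energy of activation adds to the electronic barrier the changes in zero-point energy, thermal enthalpy and, times minus the temperature, entropy. In free energy the barrier of this step reads 47.9 kcal/mol, in electronic energy 39.9 kcal/mol: they differ by the correction, +8.0 kcal/mol. The entropy term alone comes to +9.8 kcal/mol: at the saddle point two molecules move as one unit, and free motion has turned into vibration. 64 of this class's steps give a median correction of +9.7 kcal/mol; their middle four fifths span +8.0 kcal/mol to +11.4 kcal/mol; the step told here lies at the lower end of that range. On a further step of the class add 9.7 kcal/mol to the electronic barrier and keep a margin of 1.7 kcal/mol: that held in at least four of five counted steps. This step's own sum, 49.6 kcal/mol, misses the computed 47.9 kcal/mol by 1.7 kcal/mol: inside the margin.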